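Start with the drawing, and ask which groups stand on the reacting atoms: `[H]/[N:6]=[N+:4](\[CH2-:7])[CH3:3]>>[H]/[N:6]=[N:4]\[CH2:7][CH3:3]`. Sorted by what happens to the bonds, this step stands with steps that start from one molecule, from a public data set, recomputed at one level, in which likewise a carbon-carbon bond forms and a carbon-nitrogen bond breaks. Membership goes by the changing bonds and by which of them share an atom, not by what else the molecule bears; the largest member has 10 non-hydrogen atoms. So what do you have on the left? You have one neutral molecule that carries two formal charges. N4 bears the positive charge and has three neighbours: the methyl carbon C3, the methylene carbon C7 and N6, to which a double bond joins it. C7 bears the negative charge and two hydrogens, C3 bears three hydrogens, and N6 bears one hydrogen. Which atoms take part? Look at C3, N4 and C7: the two carbons are not bonded to each other in the reactant, and each is bonded to N4. What has to change? The C3-N4 bond breaks and the C7-C3 bond forms. At the saddle point C3, N4 and C7 form a ring of three atoms, and N6 lies outside it. What is new in the product, `[H]/[N:6]=[N:4]\[CH2:7][CH3:3]`? The new C7-C3 bond makes an ethyl group on N4, and you now have an uncharged molecule: N4 bears two neighbours, and C7 bears a carbon and a nitrogen. In this class one molecule passes through the saddle point; level, geometries and harmonic frequencies: B3LYP-D3(BJ)/def2-SVP; an ideal gas, 298.15 K, 1 atm; barriers count from the minimum at the reactant end of the path. Three terms lead from the electronic barrier to the free energy of activation: zero-point energy, thermal enthalpy, and minus the temperature times the entropy, each as a change. In free energy the barrier of this step reads 58.5 kcal/mol, in electronic energy 61.6 kcal/mol: they differ by the correction, -3.1 kcal/mol. One molecule keeps its translation and nearly all its rotation: the entropy term alone comes to -0.3 kcal/mol. Among 135 steps of this class the correction runs from -3.1 kcal/mol to -0.2 kcal/mol in four cases of five, with -1.6 kcal/mol as its median; the step told here lies at the lower end of that range. An estimate for a further step of the class: its electronic barrier with 1.6 kcal/mol taken off, give or take 1.5 kcal/mol; at least four counted steps in five bear that out. What the median correction gives here, 60.0 kcal/mol, misses the computed 58.5 kcal/mol by 1.5 kcal/mol: inside the margin.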